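Start with the reacting atoms in `CC/[CH:1]=[N+:5](/C)[CH2-:4].C/[CH:2]=[CH:9]/CC#N>>CC[C@@H:1]1[N:5](C)[CH2:4][C@@H:2](C)[C@@H:9]1CC#N`. C1 carries an ethyl group and a hydrogen and stands double-bonded to N5, which bears a methyl group and the formal positive charge. C4 is a methylene end with the formal negative charge, attached to N5. On the alkene, C2 carries a methyl group and C9 a cyanomethyl group. C1-C9 and C4-C2 are the two bonds that form, C1-N5 drops to a single bond, and C9-C2 drops to a single bond. The product is a five-membered ring of C1, N5, C4, C2 and C9. As drawn, from left to right, this step is a 1,3-dipolar cycloaddition of an azomethine ylide to an alkene. The transition state is endo, with the methyl group as the reference group.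

What stays open: how high is the barrier at this one saddle point, and which of its several correct numbers is meant? How far does the number move with the kind of energy, and with the place where the count starts?

Convention for these notes: unless something else is named, barriers are counted from the separated molecules and given in electronic energy, in the gas phase, at ωB97M-V/def2-TZVP//B3LYP-D3(BJ)/def2-SVP. The calculation gives the step a barrier that comes to 4.4 kcal/mol in electronic energy above the separated molecules at ωB97M-V/def2-TZVP//B3LYP-D3(BJ)/def2-SVP in the gas phase. One kind of energy along, the step has a barrier that comes to 6.8 kcal/mol in electronic energy with zero-point energy above the separated molecules at ωB97M-V/def2-TZVP//B3LYP-D3(BJ)/def2-SVP in the gas phase. Then comes a barrier that comes to 6.0 kcal/mol in enthalpy above the separated molecules at ωB97M-V/def2-TZVP//B3LYP-D3(BJ)/def2-SVP in the gas phase. Next stands a barrier that comes to 20.3 kcal/mol in free energy (harmonic, 1 atm) above the separated molecules at ωB97M-V/def2-TZVP//B3LYP-D3(BJ)/def2-SVP in the gas phase. Treating the low modes differently gives a barrier that comes to 20.8 kcal/mol in free energy (low modes after Grimme, 1 atm) above the separated molecules at ωB97M-V/def2-TZVP//B3LYP-D3(BJ)/def2-SVP in the gas phase.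

The standard state of a dissolved species is the reference concentration at which that species is taken when its free energy is quoted. Switching the standard state gives a barrier that comes to 18.4 kcal/mol in free energy (harmonic, 1 M) above the separated molecules at ωB97M-V/def2-TZVP//B3LYP-D3(BJ)/def2-SVP in the gas phase. The same switch with the Grimme treatment gives a barrier that comes to 18.9 kcal/mol in free energy (low modes after Grimme, 1 M) above the separated molecules at ωB97M-V/def2-TZVP//B3LYP-D3(BJ)/def2-SVP in the gas phase.

Now the zero of the count. The step also has a barrier that comes to 7.8 kcal/mol in electronic energy above the complex of the two partners at ωB97M-V/def2-TZVP//B3LYP-D3(BJ)/def2-SVP in the gas phase. The same start gives a barrier that comes to 10.9 kcal/mol in free energy (low modes after Grimme, 1 atm) above the complex of the two partners at ωB97M-V/def2-TZVP//B3LYP-D3(BJ)/def2-SVP in the gas phase. How far apart do the two zeros lie? Counted from the complex of the two partners the barrier in electronic energy at B3LYP-D3(BJ)/def2-SVP in the gas phase is 5.1 kcal/mol higher than counted from the separated molecules. The depth of the complex is no sharp number here: in a double-zeta basis close partners borrow each other's basis functions, and that lowers both the complex and the transition state by a few kcal/mol against the separated molecules.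

Where does the step lead? The step has a -57.9 kcal/mol reaction energy in electronic energy between the minima at the two ends of the path at B3LYP-D3(BJ)/def2-SVP in the gas phase. The path shows a -64.1 kcal/mol reaction energy in electronic energy between the minima at the two ends of the path at ωB97M-V/def2-TZVP//B3LYP-D3(BJ)/def2-SVP in the gas phase.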